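`COc1ccccc1[C:8]1=[C:7](C(F)(F)F)[CH2:2][C:9](=[O:6])[CH2:3]1`

A trifluoromethyl group sits on C7 and an ortho-methoxyphenyl group on C8, the two carbons of the ring double bond, and these two carbons stand next to the methylene carbons C2 and C3, which flank the carbonyl carbon C9: `COc1ccccc1[C:8]1=[C:7](C(F)(F)F)[CH2:2][C:9](=[O:6])[CH2:3]1>>COc1ccccc1[C:8]([C:7](C(F)(F)F)=[CH2:2])=[CH2:3].[C-:9]#[O+:6]`. As drawn, from left to right, this step is a cheletropic loss of carbon monoxide from a cyclic ketone to a diene.

The left side is one molecule, the ketone `COc1ccccc1[C:8]1=[C:7](C(F)(F)F)[CH2:2][C:9](=[O:6])[CH2:3]1`, with a five-membered ring of carbon atoms. The right side is two molecules, the diene `[CH2:3]=[C:8]([C:7](=[CH2:2])C(F)(F)F)c1ccccc1OC` and carbon monoxide `[C-:9]#[O+:6]`. Two bonds break, C2-C9 and C3-C9, and both belong to the same carbon. C9 and O6 stand as a separate molecule on the product side. No pair of atoms is bonded on the product side that was unbonded on the reactant side. The four remaining ring carbons make up the open chain C2, C7, C8, C3. C2-C7 rises to a double bond, C8-C3 rises to a double bond, and C7-C8 drops to a single bond. C9-O6, double in the ketone, is drawn as a triple bond in carbon monoxide, with a formal negative charge on C9 and a formal positive charge on O6. The two ends of the diene are inequivalent as drawn: C2 is attached to the carbon with the trifluoromethyl group, and C3 to the carbon with the aryl group.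

Both reaction energies are differences between the separate, relaxed molecules of the two sides, product side less reactant side; energies, geometries and harmonic frequencies alike come from B3LYP-D3(BJ)/def2-SVP, gas phase; in this class one molecule becomes two. The correction of this step is -3.7 kcal/mol: its reaction energy is 33.2 kcal/mol in electronic energy and 29.5 kcal/mol with zero-point energy. The correction is a change in zero-point energy, the energy that every vibration keeps even at absolute zero: two molecules made from one have fewer vibrations together than the one had. Over 8,144 computed steps of every class in which one molecule becomes two (up to 24 non-hydrogen atoms), the corrections have their median at -3.8 kcal/mol; -5.0 kcal/mol to -2.4 kcal/mol holds four in five; for a step whose class is not counted, that gives: electronic reaction energy less 3.8 kcal/mol, margin 1.4 kcal/mol. The 454 steps counted for this class have their median correction at -4.1 kcal/mol, and four in five of the corrections lie between -4.3 kcal/mol and -3.8 kcal/mol; the step told here stands over that range. On a further step of the class the estimate of the reaction energy with zero-point energy is its electronic reaction energy less 4.1 kcal/mol, give or take 0.3 kcal/mol, as far as that range reaches from the median; it is the correction's spread that the margin measures: how accurate the reaction energy is at this level is another matter. For this step the coarser estimate is 29.4 kcal/mol, the computed value 29.5 kcal/mol: 0.1 kcal/mol away, inside the coarser rule's margin of 1.4 kcal/mol. The class's rule on this step: 33.2 kcal/mol less 4.1 kcal/mol gives 29.1 kcal/mol, 0.4 kcal/mol from the computed 29.5 kcal/mol, outside the class's margin of 0.3 kcal/mol; on this step the rule by the count of molecules is the closer of the two. On the same geometries the more reliable ωB97M-V/def2-TZVP gives this step an electronic reaction energy of +26.5 kcal/mol.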